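`[H]/N=[C:6](C(C)(C)O)\[N+:2](=[CH:8]\C)[CH2-:3]`

C6 and N2 are bonded to one another in `[H]/N=[C:6](C(C)(C)O)\[N+:2](=[CH:8]\C)[CH2-:3]>>[H]/N=[C:6](/C(C)(C)O)[CH2:3]/[N:2]=[CH:8]\C`, with an imine group and a tertiary carbon on C6, and an ethylidene group and a methylene end on N2. A carbon-carbon bond forms and a carbon-nitrogen bond breaks: this pattern the step shares with the other members of its class, steps that start from one molecule, all from a public data set, all recomputed at one level. Of a structure only the changing bonds, and which of them have an atom in common, decide on membership; 10 non-hydrogen atoms is the largest member's size. The reactant is one open-chain molecule with two formal charges, a plus on N2 and a minus on C3. C6 is the carbon of the imine group: its double bond runs to a nitrogen with one hydrogen, and its single bonds run to N2 and to the tertiary carbon. That tertiary carbon bears two methyl groups and a hydroxyl group, which places the oxygen two bonds from C6. N2 has three neighbours, all carbon: C6 and C3 by single bonds and C8 by a double bond. C3 has two hydrogens, and N2 is its only other neighbour. C8 bears one hydrogen and a methyl group. The carbon-carbon bond of the step is C3-C6, which forms between the methylene end and the imine carbon. The carbon-nitrogen bond of the step is C6-N2, which breaks. At the saddle point C3, C6 and N2 are the three atoms of a ring, and C8 lies outside it. What is new in the product is the C3-C6 bond: C3 now links C6 and N2 as a methylene group, and C6 bears C3 where it bore N2. N2, bonded to C3 and C8 alone, is now a neutral imine nitrogen, and the formal charges are gone from the molecule. Measured from the minimum at the reactant end of the path, the two barriers share one level, B3LYP-D3(BJ)/def2-SVP, which also gave geometries and harmonic frequencies; the gas counts as ideal, 1 atm, 298.15 K; in this class one molecule passes through the saddle point. To reach a free energy of activation the electronic barrier is corrected for zero-point energy, for thermal enthalpy and, through minus the temperature times its change, for entropy. For this step the calculation gives 29.6 kcal/mol in electronic energy and 29.9 kcal/mol in free energy: its correction is +0.3 kcal/mol. Taken alone the entropy term amounts to +1.7 kcal/mol; with one molecule, translation is kept and rotation nearly so, and what changes is vibration. 135 of this class's steps give a median correction of -1.6 kcal/mol; their middle four fifths span -3.1 kcal/mol to -0.2 kcal/mol; the step told here lies over that range. Taking 1.6 kcal/mol off the electronic barrier of each of these steps gave the one in free energy to within 1.5 kcal/mol in at least four cases in five: the margin to keep. The rule's answer for this step is 28.0 kcal/mol, the calculated barrier 29.9 kcal/mol; they part by 1.9 kcal/mol: outside the margin.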